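`CC(C)(C)O[C:6]1=[CH:7][CH2:1][CH2:8]1>>CC(C)(C)O[C:6]([CH:7]=[CH2:1])=[CH2:8]`

`N#Cc1cccc([C:6]2=[CH:7][CH2:1][CH2:8]2)c1>>N#Cc1cccc([C:6]([CH:7]=[CH2:1])=[CH2:8])c1`

The pair shown is made of two reactions of a single class: each time, from left to right as drawn, an electrocyclic ring opening of a cyclobutene.

The tert-butoxy member and the 3-cyanophenyl member share the same four labelled carbon atoms: C1, C6, C7 and C8. The left-hand side of each reaction is one molecule with a four-membered carbon ring. In this ring, C6 is double-bonded to C7, C7 is joined to the methylene carbon C1, C1 to the methylene carbon C8, and C8 back to C6. The right-hand side of each reaction is one molecule in which the labelled atoms form an open chain with two carbon-carbon double bonds. C1-C8 breaks, and the ring is gone. C1-C7 rises to a double bond, C6-C8 rises to a double bond, and C7-C6 drops to a single bond. C1 and C8 are now methylene ends. The one group that is changed stands on C6, an atom whose bonds change, on both sides of each reaction. In the tert-butoxy member, the oxygen atom of the tert-butoxy group is bound to C6. In the 3-cyanophenyl member, a carbon atom of the benzene ring is bound to C6. The cyano group stands on that ring, two ring bonds from this carbon atom.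

Which member has the lower, that is the more negative, reaction energy is said only for differences above 1.0 kcal/mol; the four reaction energies are electronic energies, computed at B3LYP-D3(BJ)/def2-SVP; one definition serves both members: right-hand side less left-hand side, taken between the reactant and the product, each at its lowest located minimum; reactants and products keep their gas-phase structures, and the solvent model is applied to these in a single-point calculation. For the reaction energy in the gas phase the calculation returns -6.7 kcal/mol for the tert-butoxy member and -5.9 kcal/mol for the 3-cyanophenyl member: a difference of 0.8 kcal/mol, too close to call. The tert-butoxy member's reaction energy in a conductor-like polarizable continuum model of acetonitrile amounts to -7.4 kcal/mol, the 3-cyanophenyl member's to -6.2 kcal/mol; the tert-butoxy member's reaction energy is the lower of the two, by 1.2 kcal/mol. The difference, the 3-cyanophenyl member's reaction energy less the tert-butoxy member's, is itself a reaction energy: that of a formal exchange, the 3-cyanophenyl member's reaction run forwards and the tert-butoxy member's run backwards. The step from the gas phase to the conductor-like model of acetonitrile changes the reaction energy of the tert-butoxy member by -0.7 kcal/mol and that of the 3-cyanophenyl member by -0.3 kcal/mol; the difference was +0.8 kcal/mol and becomes +1.2 kcal/mol: a change of 0.4 kcal/mol. The count for this class covers 177 pairs built from 120 reactions: this change of medium shifts a reaction energy by 0.6 kcal/mol and the difference within a pair by 0.3 kcal/mol, median sizes; in eight pairs out of ten the difference changes by at most 0.7 kcal/mol; a lower member can be named in the gas phase in 114 pairs: in the conductor-like model of acetonitrile the same member is lower in 107, the other in none, and the call is too close in 7; this pair is one of the pairs counted for the class. For a pair of the class that was not counted, the difference in the gas phase serves as the estimate in the conductor-like model of acetonitrile, to within 0.7 kcal/mol eight times out of ten; the ranking is kept in 107 of 114 ranked pairs; one reaction energy alone shifts by 0.6 kcal/mol in the median, at least double the 0.3 kcal/mol of a difference; the accuracy of the continuum model is not what these counts test. For this pair the rule is off by 0.4 kcal/mol, a miss within the 0.7 kcal/mol that covers eight pairs in ten; no ranking can be given in the gas phase; in the conductor-like model of acetonitrile the tert-butoxy member is the lower.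

How often such an estimate holds was counted on some computed cases of the class; for further cases it may hold less often.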